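How far has this step come at its saddle point, and where does that stand among the steps of its class?

The answer begins at the reactant end of the path, before any bond has started to change. The step as drawn is `C[C:8]1=[C:9](c2ncco2)[CH2:5][S:3](=O)(=O)[CH2:7]1>>C[C:8]([C:9](c1ncco1)=[CH2:5])=[CH2:7].O=[S:3]=O`. The step drawn here, read from left to right, is a cheletropic loss of sulfur dioxide from a 3-sulfolene to a diene.

The reactant is a single molecule, `C[C:8]1=[C:9](c2ncco2)[CH2:5][S:3](=O)(=O)[CH2:7]1`, and its ring has five atoms: S3, C5, C9, C8 and C7. S3 is the sulfur of that ring. It carries two oxygens, each doubly bonded, and it is joined by single bonds to C5 and to C7. Both of these carbons are methylene groups, each with two hydrogens and nothing else beyond its ring bonds. The other two ring atoms, C8 and C9, are joined by the one carbon-carbon double bond of the ring.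

The groups on the ring stand at these two alkene carbons. C8 is bonded to C7 and bears a methyl group. C9 is bonded to C5 and bears an oxazole ring, attached through the carbon that lies between the nitrogen and the oxygen of that ring. The two methylene carbons therefore have different neighbours: C5 stands next to the carbon with the oxazole ring, and C7 stands next to the carbon with the methyl group.

Two bonds break in this step, C5-S3 and C7-S3. The sulfur leaves the ring with both of its oxygens as sulfur dioxide, `O=S=O`. The four carbons C5, C9, C8 and C7 stay joined as an open chain, and the bonds within that chain are redrawn. C5-C9 rises to a double bond. C8-C7 rises to a double bond. C9-C8 drops to a single bond. The result is the diene `C[C:8]([C:9](c1ncco1)=[CH2:5])=[CH2:7]`, in which C5 and C7 are now methylene ends of the chain. The methyl group remains on C8 and the oxazole ring remains on C9, and neither of these groups has a bond that is drawn differently on the two sides of the reaction. One molecule thus gives two.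

Counted from the minimum at the reactant end of the path, the energies are electronic, at B3LYP-D3(BJ)/def2-SVP in the gas phase; how far a bond has come is measured by the share made of its change in Wiberg bond order from end to end of the path. The barrier comes to 22.1 kcal/mol, the reaction energy to +3.9 kcal/mol. The saddle point has C5-S3 at 2.15 Å (bond order 0.44) and C7-S3 at 2.51 Å (bond order 0.25). On the mean the two breaking bonds have come 55% of their way at the saddle point; the 495 steps of its class computed alike show a median of 54%, eight of ten between 49% and 58%: this step lies inside that span. Of these steps the half with a reaction energy of +1.0 kcal/mol or under has its saddle points at a median of 54%, the other half at 55%: within a point of each other: in this class the two halves do not part; this step is of the half with the higher reaction energies. Its class beside two others computed alike, in the order of their median reaction energies; each gives that median and the median of how far the bonds have come at the saddle points: a 1,3-dipolar cycloaddition of a nitrile ylide to an imine, 35 steps: -56.2 kcal/mol, 26%; a propargyl Claisen-type [3,3]-sigmatropic rearrangement to an allene, 206 steps: -23.6 kcal/mol, 39%; this step's class, 495 steps: +1.0 kcal/mol, 54%. On a next step of this step's class allow for 5 points to either side of the class's median: eight of ten or more of its steps lie within that. A basis as small as def2-SVP describes oxidised sulfur poorly. This step's barrier is better taken from ωB97M-V/def2-TZVP, which on the same geometries gives 36.9 kcal/mol. For steps of this kind ωB97M-V/def2-TZVP puts the reaction energy about 13 kcal/mol higher than B3LYP-D3(BJ)/def2-SVP does, which would make it about +17 kcal/mol for this step. At ωB97M-V/def2-TZVP the median reaction energy for this step's class would be about +14 kcal/mol in place of +1.0 kcal/mol.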